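In the reaction `C[Si](C)(C)O[C@H:7]1[CH2:1][CH:8]=[N:3]1>>C[Si](C)(C)O/[CH:7]=[N:3]/[CH:8]=[CH2:1]`, a trimethylsilyloxy group sits on C7, joined through its oxygen, and C7 also bears one hydrogen. The step drawn here, read from left to right, is a four-electron ring opening of a 1-azetine. The reactant `C[Si](C)(C)O[C@H:7]1[CH2:1][CH:8]=[N:3]1` holds a four-membered ring of three carbon atoms and one nitrogen atom. Around that ring the atoms run C7, C1, C8, N3 and back to C7. C7 is saturated and is the one stereocentre of the molecule; its ring neighbours are the methylene carbon C1 and the imine nitrogen N3. C1 carries two hydrogens and no other substituent. C8 carries one hydrogen and is doubly bonded to N3, and N3 has no substituent beyond its two ring neighbours. The silicon atom bears three methyl groups and stands outside the ring, two bonds from C7. Neither the silicon-oxygen bond nor the carbon-oxygen bond at C7 changes in this step, and each hydrogen stays on its carbon. All four bonds of the ring change. C1-C7 breaks, and the ring is lost with it. C1-C8 rises to a double bond. N3-C7 rises to a double bond. C8-N3 drops to a single bond. No pair of atoms that is apart in the reactant becomes bonded. The product `[CH2:1]=[CH:8]/[N:3]=[CH:7]/O[Si](C)(C)C` is an open chain with two new double bonds: C1 is now a terminal methylene, and C7, which keeps its trimethylsilyloxy group and its hydrogen, is now an imine carbon and a stereocentre no longer. Geometries from B3LYP-D3(BJ)/def2-SVP; on them electronic energies in the gas phase, barriers from the reactant at its lowest located minimum. From B3LYP/def2-SVP to B3LYP-D3(BJ)/def2-SVP this step's barrier goes from 20.4 kcal/mol to 20.3 kcal/mol: by -0.1 kcal/mol. Its class, 328 steps computed alike, has a median of -0.3 kcal/mol for that change, with eight of ten from -1.3 kcal/mol to +0.3 kcal/mol: this step lies inside that span. The class's median move, -0.3 kcal/mol, is small: what counts on a next step of this class computed alike is the allowance: the barrier at B3LYP/def2-SVP with the median added came within 1.0 kcal/mol of the barrier at B3LYP-D3(BJ)/def2-SVP in eight of ten or more of these steps. For this step the sum is 20.1 kcal/mol and the barrier at B3LYP-D3(BJ)/def2-SVP 20.3 kcal/mol: 0.2 kcal/mol apart, within the allowance.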